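Trace the step `CCC[C:7]#[N+:9][S-:4].Fc1cc(F)cc([C:2]#[N:3])c1>>CCC[c:7]1[n:9][s:4][c:2](-c2cc(F)cc(F)c2)[n:3]1` from the drawn structures to its transition state, its barrier and its end point.

Two bonds have to be made, C7-N3 and S4-C2, and none is drawn as breaking outright: C7-N9 and N3-C2, each drawn triple on the left, stay in the new ring on the right. On the left, N9 stands between C7 and S4, with a formal positive charge on N9 and a formal negative charge on S4. A propyl chain sits on C7, and a phenyl ring carrying two fluorines sits on C2. The product is a five-membered ring with two carbons, two nitrogens and one sulfur. Going round it, one meets C7, N9, S4, C2 and N3. The step drawn here, read from left to right, is a 1,3-dipolar cycloaddition of a nitrile sulfide to a cyano group. Partner A is `CCC[C:7]#[N+:9][S-:4]`, which bears S4, C7 and N9, and partner B is `[N:3]#[C:2]c1cc(F)cc(F)c1`, which bears C2 and N3.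

Four questions are open. Does the change run through one stage or several? How far has each new bond come at the transition state? Which partner gives electrons? What does the climb cost?

On the shape of the path, along the path the bonds change in one stage. The saddle point has a single imaginary frequency of 331i cm-1 and lengths of 2.09 Å for C7-N3 and 2.59 Å for S4-C2 at the transition state. For comparison, the finished ring has a C7-N3 distance of 1.37 Å at the product end of the path and an S4-C2 distance of 1.75 Å.

How far have the two bonds come? Here the charges are IAO charges and the bond orders are of Wiberg's kind, in the IAO basis, at B3LYP-D3(BJ)/def2-SVP. The optimised saddle point has a C7-N3 bond order of 0.28 at the transition state and an S4-C2 bond order of 0.27. S4-C2 and C7-N3 are about equally far along at the transition state, and on average the two forming bonds stand at 23% of their change in bond order at the transition state. This is an early transition state.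

Which way does charge move? Partner A has given up 0.11 e of charge at the transition state, and partner B has taken up 0.11 e of charge at the transition state. The sulfur end of partner A shows a charge of -0.16 e on S4 at the reactant end of the path and then a charge of -0.04 e on S4 at the transition state.

Now the energies, where unless something else is named, an energy here is an electronic energy at ωB97M-V/def2-TZVP on geometries from B3LYP-D3(BJ)/def2-SVP in the gas phase and a barrier is counted from the separated molecules. What does it cost to bend each partner into shape? The electronic distortion energy of partner A at B3LYP-D3(BJ)/def2-SVP in the gas phase, 15.7 kcal/mol, is larger than that of partner B, 7.4 kcal/mol. Once bent, the two partners meet with an electronic interaction energy of -20.7 kcal/mol between the two distorted partners at the transition state at B3LYP-D3(BJ)/def2-SVP in the gas phase.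

How high is the climb from the separated molecules? The calculation gives a barrier that comes to 6.5 kcal/mol above the separated molecules, in electronic energy at ωB97M-V/def2-TZVP//B3LYP-D3(BJ)/def2-SVP in the gas phase.

Where does the step end? Beyond the saddle point lies the finished ring, with a -58.4 kcal/mol reaction energy between the separate, relaxed molecules of the two sides, in electronic energy at ωB97M-V/def2-TZVP//B3LYP-D3(BJ)/def2-SVP in the gas phase.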